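Which groups sit on the reacting atoms of `C/C(c1cccnc1)=[C:3]1\[CH2:7][C:4](=O)[O:5]1>>CC(c1cccnc1)=[C:3]=[CH2:7].O=[C:4]=[O:5]`?

The step drawn here, read from left to right, is a loss of carbon dioxide from a 4-alkylidene beta-lactone to an allene.

C3 carries a double bond out of the ring to a carbon bearing a methyl group and a pyridine ring, attached meta to the pyridine nitrogen. C7 is a methylene carbon, bonded to C3 and C4. C4 is a carbonyl carbon, its double-bonded oxygen lying outside the ring, and O5 links C4 to C3. These four atoms form the four-membered ring of `C/C(=C1\CC(=O)O1)c1cccnc1`.

Which bonds of that ring are lost? C7-C4 breaks and O5-C3 breaks, and the ring opens at both.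

What is new in the products? C7-C3 rises to a double bond, giving `[CH2:7]=[C:3]=C(C)c1cccnc1`, in which C3 bears two double bonds and C7 is a methylene end. C4-O5 rises to a double bond, giving `O=[C:4]=[O:5]`, in which C4 bears two double bonds to oxygen.

Electronic energies in the gas phase, barriers from the reactant at its lowest located minimum; both levels on geometries from B3LYP-D3(BJ)/def2-SVP. This step's barrier reads 53.5 kcal/mol at M06-2X/def2-TZVP and 52.4 kcal/mol at ωB97M-V/def2-TZVP, a move by -1.1 kcal/mol. For that change the class's median is -1.1 kcal/mol over 60 steps computed alike; eight of ten lie between -1.4 kcal/mol and -0.7 kcal/mol; this step lies inside that span. The barrier at M06-2X/def2-TZVP with the class's median added came within 0.4 kcal/mol of the barrier at ωB97M-V/def2-TZVP in eight of ten or more of these steps: allow for as much on a next step of the class. With nothing added this step's barriers at M06-2X/def2-TZVP and at ωB97M-V/def2-TZVP lie 1.1 kcal/mol apart; the class's median added gives a sum of 52.4 kcal/mol, 0.0 kcal/mol away: within the allowance. This step is itself among the 60 steps counted.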